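Student: When these two molecules close a ring, what happens at the saddle point, and how high does it sit?

Let us begin with what the drawings show. To name the molecules, partner A is `[CH:3]#[N+:5][NH-:4]`, which bears C3, N4 and N5, and partner B is `C[C:7](C)=[CH:1]C#N`, which bears C1 and C7. In partner A the three reacting atoms stand in a row: C3, a terminal carbon with one hydrogen, is triply bonded to N5, which carries the formal positive charge. N5 is joined to N4, a nitrogen with one hydrogen and the formal negative charge. In partner B the double bond runs between C7 and C1. C7 carries two methyl groups; C1 carries one hydrogen and the cyano group. The product is a ring of five atoms as drawn. C3-C7 forms and N4-C1 forms. C7-C1 drops to a single bond, and the triple bond between C3 and N5 is drawn as a double bond in the product.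

What would one expect from these structures alone? The forecaster reasoned that the carbon end of partner A is its nucleophilic end. It reasoned that the cyano group pulls electron density out of the alkene, so that the alkene carbon remote from that group should be the better acceptor. The forecaster therefore expected the carbon-carbon bond to be further along than the nitrogen-carbon bond at the transition state. It expected the two methyl groups to keep even that bond fairly long, and the nitrogen-carbon distance should be longer still. For the barrier, the forecaster thought that the three substituents on the alkene and the lost conjugation with the cyano group would push the climb upward.

Now the optimised saddle point. Its five reacting atoms make a ring, and it shows lengths of 2.20 Å for C3-C7 and 2.48 Å for N4-C1 at the transition state. For the carbon-carbon distance, the forecast of 2.25 Å for C3-C7 came out 0.05 Å too long, which counts as a hit. The forecast of 2.45 Å for N4-C1 came out 0.03 Å too short, which counts as a hit.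

How far has each bond come? A word on the measures used: the bond orders are of Wiberg's kind, in the IAO basis and the charges are IAO charges, at B3LYP-D3(BJ)/def2-SVP. In these terms C3-C7 stands at 32% of its change in bond order at the transition state, and N4-C1 stands at 21% of its change in bond order. On the ranking of the two bonds: the blind forecast that C3-C7 would be further along than N4-C1 at the transition state has the numbers leaning in its favour: they put C3-C7 ahead, though not by enough on every measure for a firm call. As for where the saddle point lies along the path, this is an early transition state.

Only now the energy, and its convention comes with it: the level is ωB97M-V/def2-TZVP//B3LYP-D3(BJ)/def2-SVP in the gas phase and the energies are given in electronic energy, unless something else is named; a barrier is counted from the complex of the two partners. The calculation finds a barrier in electronic energy above the complex of the two partners at ωB97M-V/def2-TZVP//B3LYP-D3(BJ)/def2-SVP in the gas phase that comes to 14.2 kcal/mol. The step ends with a -55.3 kcal/mol reaction energy in electronic energy between the minima at the two ends of the path at ωB97M-V/def2-TZVP//B3LYP-D3(BJ)/def2-SVP in the gas phase. Regarding the height of the climb, the blind forecast of 14.0 kcal/mol for the barrier in electronic energy above the complex of the two partners at ωB97M-V/def2-TZVP//B3LYP-D3(BJ)/def2-SVP in the gas phase came out 0.2 kcal/mol too low, which counts as a hit.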